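`COC(=O)C[N+:1](=[CH2:6])[O-:8].FC(F)[C:4]#[CH:2]`

Two bonds have to be made, C6-C4 and O8-C2, and none has to be broken outright: `COC(=O)C[N+:1](=[CH2:6])[O-:8].FC(F)[C:4]#[CH:2]>>COC(=O)C[N:1]1[CH2:6][C:4](C(F)F)=[CH:2][O:8]1`. The step drawn here, read from left to right, is a 1,3-dipolar cycloaddition of a nitrone to an alkyne.

Start with the left side. In the nitrone `[CH2:6]=[N+:1]([O-:8])CC(=O)OC`, N1 carries a positive formal charge and O8 a negative one. N1 is double-bonded to the methylene carbon C6 and singly bonded to O8, and its third substituent is a methylene group that bears the methyl ester. In the alkyne `[CH:2]#[C:4]C(F)F`, C4 and C2 are joined by a triple bond. C4 bears the difluoromethyl group and C2 bears a hydrogen. The drawing therefore joins C6 to the carbon that holds the difluoromethyl group, and O8 to the terminal carbon.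

On the right side, N1, C6, C4, C2 and O8 stand in a ring of five atoms, and the formal charges are gone. C6-N1 drops to a single bond, and C4-C2, triple on the left, is a double bond. Both carbons of the alkyne end up in the ring, while the ester group stays outside it, on its methylene link to N1.

For the numbers that come next, the level is B3LYP-D3(BJ)/def2-SVP in the gas phase and the energies are given in electronic energy, unless something else is named; a barrier is counted from the complex of the two partners. By bond order is meant the Wiberg bond order in the IAO basis.

How far apart do C6 and C4 stand, and O8 and C2, at the opening of the path? At 1% of the stretch of the path in which the bonds change the electronic energy at B3LYP-D3(BJ)/def2-SVP in the gas phase is 4.3 kcal/mol above the complex of the two partners, with C6-C4 at 2.75 Å (bond order 0.06), O8-C2 at 2.48 Å (0.08).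

Where along the path does the transition state lie? The transition state lies at 41% of the stretch of the path in which the bonds change.

How high does it stand? The calculation finds a barrier of 10.2 kcal/mol in electronic energy above the complex of the two partners at B3LYP-D3(BJ)/def2-SVP in the gas phase. Beside it stands a barrier of 12.2 kcal/mol in electronic energy above the complex of the two partners at ωB97M-V/def2-TZVP//B3LYP-D3(BJ)/def2-SVP in the gas phase.

How far have the bond changes come at the transition state? Judged by how far the bond changes have come at the transition state, 28% on average (under 40% early, over 60% late), the transition state is early; the per cent of the stretch says where it lies on the way, which is another measure. Along the path the bonds change in one stage.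

What distances and bond orders do C6-C4 and O8-C2 have at the transition state? At 41% of the stretch of the path in which the bonds change the electronic energy at B3LYP-D3(BJ)/def2-SVP in the gas phase is 10.2 kcal/mol above the complex of the two partners, with C6-C4 at 2.27 Å (bond order 0.29), O8-C2 at 2.10 Å (0.32).

The point at 41% of that stretch is not the path's end: its energy stands 60.4 kcal/mol above the minimum at the product end of the path. The step as drawn has a reaction energy in electronic energy between the minima at the two ends of the path at B3LYP-D3(BJ)/def2-SVP in the gas phase that comes to -50.2 kcal/mol.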